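`C[CH:9]=[N+:7]=[N-:1].FC(F)(F)[C:3]#[N:2]`

Notes to self: one saddle point, several barriers. Start with the partners. C9 is the diazo carbon. It bears a methyl group and a hydrogen and is double-bonded to N7, which carries the formal plus charge; N7 is bonded in turn to the terminal N1, which carries the formal minus charge. C3 is the nitrile carbon. It bears the trifluoromethyl group and is triple-bonded to N2.

The reaction as drawn: `C[CH:9]=[N+:7]=[N-:1].FC(F)(F)[C:3]#[N:2]>>C[C@H:9]1[N:7]=[N:1][N:2]=[C:3]1C(F)(F)F`

As drawn, from left to right, this step is a 1,3-dipolar cycloaddition of a diazo compound to a nitrile.

Two bonds form, C9-C3 and N1-N2. C9-N7 drops to a single bond, and C3-N2 is drawn triple in the nitrile and double in the product. The product is a ring of five atoms, with the methyl group on C9 and the trifluoromethyl group on C3.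

What do I want pinned down? How high is this saddle point above the two separated molecules? How many different numbers can honestly be called its barrier, and what do other levels give on the same geometries?

Convention for these notes: the level is ωB97M-V/def2-TZVP//B3LYP-D3(BJ)/def2-SVP in the gas phase and the energies are given in electronic energy, unless something else is named; a barrier is counted from the separated molecules. The calculation gives an 8.2 kcal/mol barrier in electronic energy above the separated molecules at ωB97M-V/def2-TZVP//B3LYP-D3(BJ)/def2-SVP in the gas phase.

Now the kinds of energy, one at a time. Zero-point energy is the vibrational energy that a molecule keeps even in its lowest vibrational state. With that term included, the step has a 9.7 kcal/mol barrier in electronic energy with zero-point energy above the separated molecules at ωB97M-V/def2-TZVP//B3LYP-D3(BJ)/def2-SVP in the gas phase. Going from electronic energy to electronic energy with zero-point energy at B3LYP-D3(BJ)/def2-SVP in the gas phase raises the barrier, counted from the separated molecules, by 1.5 kcal/mol.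

Enthalpy is next, and the step shows an 8.9 kcal/mol barrier in enthalpy above the separated molecules at ωB97M-V/def2-TZVP//B3LYP-D3(BJ)/def2-SVP in the gas phase. Going from electronic energy to enthalpy at B3LYP-D3(BJ)/def2-SVP in the gas phase moves the barrier, counted from the separated molecules, by 0.7 kcal/mol, which counts as about the same.

Free energy comes after that, with a 21.9 kcal/mol barrier in free energy (harmonic, 1 atm) above the separated molecules at ωB97M-V/def2-TZVP//B3LYP-D3(BJ)/def2-SVP in the gas phase. Going from electronic energy to free energy (harmonic, 1 atm) at B3LYP-D3(BJ)/def2-SVP in the gas phase raises the barrier, counted from the separated molecules, by 13.7 kcal/mol.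

Then the treatment of the low modes, which brings a 22.3 kcal/mol barrier in free energy (low modes after Grimme, 1 atm) above the separated molecules at ωB97M-V/def2-TZVP//B3LYP-D3(BJ)/def2-SVP in the gas phase. Going from electronic energy to free energy (low modes after Grimme, 1 atm) at B3LYP-D3(BJ)/def2-SVP in the gas phase raises the barrier, counted from the separated molecules, by 14.1 kcal/mol.

The standard state is the last switch on this list. For the harmonic treatment, the step has a 20.0 kcal/mol barrier in free energy (harmonic, 1 M) above the separated molecules at ωB97M-V/def2-TZVP//B3LYP-D3(BJ)/def2-SVP in the gas phase. With the low modes treated as above, the step has a 20.4 kcal/mol barrier in free energy (low modes after Grimme, 1 M) above the separated molecules at ωB97M-V/def2-TZVP//B3LYP-D3(BJ)/def2-SVP in the gas phase.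

Back to bare electronic energy, with the same geometries and other levels. The barrier in electronic energy above the separated molecules in the gas phase, always with the saddle point and the minima on both sides as optimised at B3LYP-D3(BJ)/def2-SVP, comes to 4.7 kcal/mol at B3LYP-D3(BJ)/def2-SVP, 6.0 kcal/mol at PBE0-D3(BJ)/def2-TZVP, 7.3 kcal/mol at ωB97X-D/6-311+G(d,p), 10.1 kcal/mol at ωB97X-D/def2-TZVP and 8.2 kcal/mol at ωB97M-V/def2-TZVP.

Now each one against the geometry's own level, taken singly. Set against B3LYP-D3(BJ)/def2-SVP, PBE0-D3(BJ)/def2-TZVP//B3LYP-D3(BJ)/def2-SVP raises the barrier, counted from the separated molecules, by 1.3 kcal/mol, both in electronic energy in the gas phase. In the same way, set against B3LYP-D3(BJ)/def2-SVP, ωB97X-D/6-311+G(d,p)//B3LYP-D3(BJ)/def2-SVP raises the barrier, counted from the separated molecules, by 2.6 kcal/mol, both in electronic energy in the gas phase. And finally, set against B3LYP-D3(BJ)/def2-SVP, ωB97X-D/def2-TZVP//B3LYP-D3(BJ)/def2-SVP raises the barrier, counted from the separated molecules, by 5.4 kcal/mol, both in electronic energy in the gas phase.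

Where does the step lead? The step shows a reaction energy in electronic energy between the minima at the two ends of the path at ωB97M-V/def2-TZVP//B3LYP-D3(BJ)/def2-SVP in the gas phase that comes to -22.9 kcal/mol. It also shows a reaction energy in electronic energy between the minima at the two ends of the path at B3LYP-D3(BJ)/def2-SVP in the gas phase that comes to -17.1 kcal/mol.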